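I start with what the forecaster could see. It could see the structures, the bonds that change, the level and the medium. It could not see a single number from the calculation. So I put myself in the same seat and read the drawing before anything else.

Here is the step as drawn: `C/[CH:6]=[CH:8]/[CH:7]=[CH2:9].Fc1cc(F)cc(C[CH:5]=[O:3])c1>>C[C@H:6]1[CH:8]=[CH:7][CH2:9][C@@H:5](Cc2cc(F)cc(F)c2)[O:3]1`.

As drawn, from left to right, this step is a hetero-Diels-Alder reaction of a diene with a heterodienophile.

Partner A is `[CH2:9]=[CH:7]/[CH:8]=[CH:6]/C`, which bears C6, C7, C8 and C9, and partner B is `[O:3]=[CH:5]Cc1cc(F)cc(F)c1`, which bears O3 and C5.

I read the bonds one at a time. Two bonds form, C9-C5 and C6-O3. C7-C8 rises to a double bond. C9-C7 drops to a single bond. C8-C6 drops to a single bond. C5-O3 drops to a single bond. The product is a six-membered ring made of C6, C8, C7, C9, C5 and O3. C6 carries the methyl group. C5 carries the difluorobenzyl group. C9 carries no substituent. That is all the drawing gives me.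

Now the forecaster's reasoning, in brief. The forecaster reasoned that a plain aldehyde with no catalyst should react sluggishly. It expected a penalty for bringing two molecules together into one tight cyclic arrangement. The forecaster judged the barrier from those two points. For the geometry, the forecaster expected C9-C5 to be the tighter contact at the transition state. It reasoned that the carbonyl carbon C5 would be the electrophilic end. C6-O3 should be the long contact. The forecaster thought oxygen would be a poor partner for the diene terminus, and it thought the methyl group on C6 would hinder the approach. The forecaster concluded that with both bonds still stretched the transition state would be central.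

Now I turn to the calculation, and I take the height of the step. Unless something else is named, barriers are counted from the separated molecules and given in free energy (harmonic, 1 atm), in the gas phase, at ωB97M-V/def2-TZVP//B3LYP-D3(BJ)/def2-SVP. The climb comes out as a 36.9 kcal/mol barrier above the separated molecules, in free energy (harmonic, 1 atm) at ωB97M-V/def2-TZVP//B3LYP-D3(BJ)/def2-SVP in the gas phase. The blind forecast of 32.0 kcal/mol for the barrier in free energy (harmonic, 1 atm) above the separated molecules at ωB97M-V/def2-TZVP//B3LYP-D3(BJ)/def2-SVP in the gas phase turned out 4.9 kcal/mol too low.

What lies on the other side of the saddle point? The calculation has a reaction energy that comes to -10.6 kcal/mol between the separate, relaxed molecules of the two sides, in free energy (harmonic, 1 atm) at ωB97M-V/def2-TZVP//B3LYP-D3(BJ)/def2-SVP in the gas phase.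

I commit to the energies and move to the orbitals. Partner A has the HOMO of partner A at -6.2 eV at B3LYP-D3(BJ)/def2-SVP. It also has the LUMO of partner A at -0.8 eV at B3LYP-D3(BJ)/def2-SVP. Partner B has the HOMO of partner B at -7.0 eV at B3LYP-D3(BJ)/def2-SVP. It also has the LUMO of partner B at -1.0 eV at B3LYP-D3(BJ)/def2-SVP. I set the two pairings side by side. The gap from the HOMO of partner A to the LUMO of partner B at B3LYP-D3(BJ)/def2-SVP, 5.2 eV, is smaller than the gap from the HOMO of partner B to the LUMO of partner A at B3LYP-D3(BJ)/def2-SVP, 6.2 eV.

Next comes the shape of the path. The path runs in one stage. The reacting atoms form a ring of six atoms at the transition state, and the shape is endo.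

I take the carbon-carbon contact now. The optimised structures have a C9-C5 distance of 1.54 Å at the product end of the path and a C9-C5 distance of 1.98 Å at the transition state. The forecast of 2.10 Å for C9-C5 turned out 0.12 Å too long, which counts as a hit.

The carbon-oxygen contact is my next stop. Here I read a C6-O3 distance of 1.43 Å at the product end of the path and a C6-O3 distance of 2.13 Å at the transition state. The forecast of 2.50 Å for C6-O3 turned out 0.37 Å too long.

Distances are settled, so I switch to bonding. By bond order is meant the Wiberg bond order in the IAO basis, by charge the IAO charge, at B3LYP-D3(BJ)/def2-SVP. Inside partner A the transition state has a bond order of 1.42 for C7-C8 at the transition state, a bond order of 1.38 for C9-C7 and a bond order of 1.46 for C8-C6. The carbonyl bond of partner B stands at a bond order of 1.43 for C5-O3.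

Then the charges, one atom at a time. The carbonyl carbon carries 0.28 e on C5 at the reactant end of the path and 0.17 e on C5 at the transition state. The carbonyl oxygen carries -0.38 e on O3 at the reactant end of the path and -0.49 e on O3 at the transition state. The unsubstituted diene end carries -0.31 e on C9 at the reactant end of the path and -0.29 e on C9 at the transition state. The methyl-bearing diene end carries -0.10 e on C6 at the reactant end of the path and 0.03 e on C6 at the transition state. Between the two molecules, partner A has given up 0.26 e of charge at the transition state, and partner B has taken up 0.26 e of charge at the transition state.

One question remains: how far have the new bonds come? The two contacts show a bond order of 0.51 for C9-C5 at the transition state and a bond order of 0.29 for C6-O3. C9-C5 is further along than C6-O3 at the transition state. C9-C5 has covered 52% of the way to its product bond order at the transition state, and C6-O3 has covered 31% of the way to its product bond order. The two forming bonds have made 41% of their change in bond order on average. The calculation also has a synchronicity of 0.75 at the transition state. The blind forecast that the transition state would be central holds: the saddle point is central.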